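In `C[c:8]1nc[cH:4][n:9][n:2]1.COC(C)(C)[C:3]#[CH:1]>>COC(C)(C)[c:3]1[c:8](C)nc[cH:4][cH:1]1.[N:9]#[N:2]`, the bonds to be made are C8-C3 and C4-C1, and the bonds to be broken are C8-N2 and N9-C4. Read off the drawing, the six-membered ring of `C[c:8]1nc[cH:4][n:9][n:2]1` carries a methyl group on C8, and C8 and C4 are the ring carbons that take up the alkyne ends. C3 of `[CH:1]#[C:3]C(C)(C)OC` bears the carbon with the methoxy group and two methyl groups; C1 is the terminal carbon, with its hydrogen. N2 and N9, neighbours in the ring, leave as `N#N`. In `COC(C)(C)[c:3]1[cH:1][cH:4]cn[c:8]1C` a new six-membered ring stands, with C3 bonded to C8 and C1 bonded to C4, and the methyl group remains on C8, next to the ring nitrogen.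

The geometries of the saddle point and of the minima on both sides come from B3LYP-D3(BJ)/def2-SVP; each other level named below is a single point on those geometries. The step drawn here, read from left to right, is a Diels-Alder reaction of a triazine or pyridazine with an alkyne in which dinitrogen leaves in the same kinetic step. From the saddle point the path followed at this level leads down to the aromatic ring and dinitrogen and passes the bicyclic adduct's geometry without stopping at a minimum.

How high is the barrier of this step at the level of its geometries? And what happens to that number at each other level, in which direction and by how much? Each energy below uses the setting, unless another is named: electronic energy, B3LYP-D3(BJ)/def2-SVP, the gas phase, with a barrier measured from the separated molecules.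

The opening comparison concerns the basis set alone: from B3LYP-D3(BJ)/def2-SVP to B3LYP-D3(BJ)/def2-TZVP//B3LYP-D3(BJ)/def2-SVP the barrier, counted from the separated molecules, rises by 4.6 kcal/mol; both barriers are in electronic energy in the gas phase. A different functional on the same basis set comes next: from B3LYP-D3(BJ)/def2-SVP to PBE0-D3(BJ)/def2-SVP//B3LYP-D3(BJ)/def2-SVP the barrier, counted from the separated molecules, falls by 2.6 kcal/mol; both barriers are in electronic energy in the gas phase. Functional and basis set both differ in the remaining two levels. For the first of them, from B3LYP-D3(BJ)/def2-SVP to ωB97M-V/def2-TZVP//B3LYP-D3(BJ)/def2-SVP the barrier, counted from the separated molecules, rises by 5.4 kcal/mol; both barriers are in electronic energy in the gas phase. For the second, from B3LYP-D3(BJ)/def2-SVP to ωB97X-D/def2-TZVP//B3LYP-D3(BJ)/def2-SVP the barrier, counted from the separated molecules, rises by 7.4 kcal/mol; both barriers are in electronic energy in the gas phase.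

With the shifts stated, the barriers themselves can be set down in the same sequence, headed by the level of the geometries. On the geometries optimised at B3LYP-D3(BJ)/def2-SVP, the saddle point's and those of the minima on both sides, the barrier in electronic energy above the separated molecules in the gas phase comes to 20.4 kcal/mol at B3LYP-D3(BJ)/def2-SVP, 25.0 kcal/mol at B3LYP-D3(BJ)/def2-TZVP, 17.8 kcal/mol at PBE0-D3(BJ)/def2-SVP, 25.8 kcal/mol at ωB97M-V/def2-TZVP and 27.8 kcal/mol at ωB97X-D/def2-TZVP.

Now the reaction energies, taken in that sequence of levels. For the step as drawn, the calculation arrives at a reaction energy of -95.5 kcal/mol in electronic energy between the separate, relaxed molecules of the two sides at B3LYP-D3(BJ)/def2-SVP in the gas phase. The companion figure on the second basis set is a reaction energy of -93.3 kcal/mol in electronic energy between the separate, relaxed molecules of the two sides at B3LYP-D3(BJ)/def2-TZVP//B3LYP-D3(BJ)/def2-SVP in the gas phase. Next stands a reaction energy of -97.1 kcal/mol in electronic energy between the separate, relaxed molecules of the two sides at PBE0-D3(BJ)/def2-SVP//B3LYP-D3(BJ)/def2-SVP in the gas phase. The final pair consists of a reaction energy of -96.6 kcal/mol in electronic energy between the separate, relaxed molecules of the two sides at ωB97M-V/def2-TZVP//B3LYP-D3(BJ)/def2-SVP in the gas phase and a reaction energy of -96.0 kcal/mol in electronic energy between the separate, relaxed molecules of the two sides at ωB97X-D/def2-TZVP//B3LYP-D3(BJ)/def2-SVP in the gas phase.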